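Take a look at what sits on and next to the reacting atoms in `N#CC[C:8](/[CH:4]=[CH:5]/CCC[CH:6]=[CH2:1])=[CH2:2]>>N#CC[C:8]1=[CH:4][C@@H:5]2CCC[C@@H:6]2[CH2:1][CH2:2]1`. You have an open chain here, so let us walk along it together. What does C8 carry? It carries a methylene group that bears the cyano group, it is double-bonded to the terminal methylene C2, and it is joined by a single bond to C4. C4 in turn is double-bonded to C5, and C4 holds only one hydrogen as its other partner. What hangs on C5? A chain of three methylene groups, and that chain ends at C6. C6 is double-bonded to C1, a terminal methylene. The cyano group therefore stands on the side chain of C8, and C1 and C2 both carry hydrogen alone.

Now compare the two sides of the drawing. Which bonds must change? C5-C6 forms and C2-C1 forms. C4-C8 rises to a double bond, while C5-C4, C8-C2 and C6-C1 each drop to a single bond. The drawn product has a six-membered ring fused to a five-membered ring. The two rings share C5-C6, and the side chain with the cyano group stays on C8.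

The step drawn here, read from left to right, is an intramolecular Diels-Alder reaction.

Time to put numbers on it. For the energies, the level is B3LYP-D3(BJ)/def2-SVP in the gas phase, the energies are given in electronic energy and a barrier is counted from the minimum at the reactant end of the path, unless something else is named. For the bonds, charges are IAO charges and bond orders are Wiberg bond orders in the IAO basis.

Keep your eye on C5-C6 and C2-C1 as we walk the path. 25% of the way along the stretch of the path in which the bonds change, the electronic energy at B3LYP-D3(BJ)/def2-SVP in the gas phase lies 14.4 kcal/mol above the minimum at the reactant end of the path; C5-C6 measures 2.52 Å (bond order 0.12), C2-C1 measures 2.40 Å (0.17).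

Where does the transition state lie? The transition state comes at 44% of the stretch of the path in which the bonds change.

How high is it? The calculation gives a barrier of 18.3 kcal/mol at B3LYP-D3(BJ)/def2-SVP in the gas phase, in electronic energy, above the minimum at the reactant end of the path. Beside it stands a barrier of 23.5 kcal/mol at ωB97M-V/def2-TZVP//B3LYP-D3(BJ)/def2-SVP in the gas phase, in electronic energy, above the minimum at the reactant end of the path.

At this saddle point the ring fusion at C5-C6 is cis.

Is the transition state early or late? Early or late is judged here by the bond orders: on average the two forming bonds have come 36% of their way at the transition state (early under 40%, late over 60%), which makes it early; the place on the way, in per cent of the stretch, is a second measure.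

Along the path the bonds change in one stage.

Now turn back to C5-C6 and C2-C1 on the far side of the saddle point. 99% of the way along the stretch of the path in which the bonds change, the electronic energy at B3LYP-D3(BJ)/def2-SVP in the gas phase lies 24.5 kcal/mol below the minimum at the reactant end of the path; C5-C6 measures 1.72 Å (bond order 0.91), C2-C1 measures 1.58 Å (0.98).

The path goes on beyond the point at 99% of that stretch: the energy there is still 14.6 kcal/mol above the minimum at the product end of the path. For the whole step, the calculation arrives at a reaction energy of -39.1 kcal/mol at B3LYP-D3(BJ)/def2-SVP in the gas phase, in electronic energy, between the minima at the two ends of the path.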